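A: Start with the drawing, `C[C:3](C)=[N:1][CH:4](C)[C:6]#N`. C4 carries a hydrogen, a methyl group and the cyano group, whose carbon is C6. N1 sits next to C4 and is doubly bonded to C3, which bears two methyl groups.

B: And the product?

A: `C[C:3](C)=[N+:1]([C:6]#N)[CH-:4]C`. The cyano group now stands on N1, which is drawn with a positive charge. C4 keeps its hydrogen and its methyl group and is drawn with a negative charge.

B: So the cyano carbon moves from one atom to its neighbour.

A: Yes. N1-C6 forms and C4-C6 breaks. C6 has to be shared by N1 and C4 somewhere on the way.

B: What would one say from the structures alone?

A: A forecaster who saw only the structures expected a single sliding motion with no intermediate. The forecaster reasoned that the separated charges would place the product well above the reactant, so the transition state should be late. It reasoned that nothing from outside would carry the developing charges, and it expected a high barrier for that reason.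

B: And the sequence of the two bonds?

A: The forecaster thought that C4-C6 would loosen first, since that should free the cyano group to lean toward N1. The new bond to N1 was expected to close as the second part of the same motion.

B: Then walk the path. Conventions, please.

A: For the energies, the level is B3LYP-D3(BJ)/def2-SVP in the gas phase and the energies are given in electronic energy, unless something else is named; a barrier is counted from the minimum at the reactant end of the path. For the bonding, charges are IAO charges and bond orders are Wiberg bond orders in the IAO basis.

B: Where do N1 and C4 stand relative to C6 near the start of the stretch?

A: 24% into the stretch of the path in which the bonds change, the electronic energy at B3LYP-D3(BJ)/def2-SVP in the gas phase stands at 48.6 kcal/mol above the minimum at the reactant end of the path; N1-C6 is 1.75 Å long (bond order 0.30), C4-C6 is 1.49 Å long (0.96).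

B: Now look at the same two contacts close to the top.

A: 76% into that stretch the energy stands at 71.3 kcal/mol; N1-C6 is 1.39 Å long (bond order 0.97), C4-C6 is 1.88 Å long (0.37).

B: Where is the top itself?

A: In the calculation the transition state comes at 72% of the stretch of the path in which the bonds change. On its position, the blind forecast that the transition state would be late holds: judged by how far the bond changes have come, the transition state is late.

B: Which of the two bonds is ahead there?

A: The bond orders say that at the transition state, N1-C6 is further along than C4-C6. Along the whole stretch, N1-C6 reaches half of its change at 40% of the stretch of the path in which the bonds change, and C4-C6 reaches half of its change at 68% of that stretch.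

B: That bears on the sequence.

A: The blind forecast that C4-C6 would change before N1-C6 along the path does not hold: along the path C4-C6 lags behind N1-C6.

B: Is there any stop between the two ends?

A: As to the shape of the path, the forecast that the path would run in one stage holds: the path runs in one stage.

B: How high is the climb?

A: The path's own level yields a 71.6 kcal/mol barrier in electronic energy above the minimum at the reactant end of the path at B3LYP-D3(BJ)/def2-SVP in the gas phase. Single points on the same geometries give an 80.7 kcal/mol barrier in electronic energy above the minimum at the reactant end of the path at ωB97M-V/def2-TZVP//B3LYP-D3(BJ)/def2-SVP in the gas phase.

B: And the height against the blind number?

A: For the height, the blind forecast of 55.0 kcal/mol for the barrier in electronic energy above the minimum at the reactant end of the path at B3LYP-D3(BJ)/def2-SVP in the gas phase came out 16.6 kcal/mol too low.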